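`[CoH:3]<-1(<-[CH2:4]=[CH:2]1COCn1c(c(c([nH]c1=O)=O)CC)Cc1cc(cc(c1)C)C)(<-[C-:1]#[O+])(<-[C-]#[O+])<-[C-]#[O+]`

Next to the cobalt Co3 sit the hydrogen H3 and the alkene carbons C2 and C4, and the rest of the molecule hangs from C2. That side chain runs through a methylene, an ether oxygen and a second methylene to a ring nitrogen of a pyrimidinedione, and the ring bears an ethyl group and a dimethylbenzyl group. The step takes a cobalt hydride alkene complex to a branched cobalt alkyl: `[CoH:3]<-1(<-[CH2:4]=[CH:2]1COCn1c(c(c([nH]c1=O)=O)CC)Cc1cc(cc(c1)C)C)(<-[C-:1]#[O+])(<-[C-]#[O+])<-[C-]#[O+]>>[Co:3](<-[C-:1]#[O+])(<-[C-]#[O+])(<-[C-]#[O+])[C@H:2](COCn1c([nH]c(c(CC)c1Cc1cc(cc(c1)C)C)=O)=O)[CH3:4]`. Arrows mark ligand atoms that lend electrons to the metal, and neighbouring carbons with arrows are held side-on as one unit. In the starting complex Co3 holds three carbon monoxide ligands. On Co3, C1 starts opposite H3. The step is a hydride shift from cobalt to the end carbon of a bound alkene. C4-H3 forms while Co3-H3 and Co3-C4 turn into an agostic contact. In the final structure C2 bears Co3 and the side chain, and C4 has become a methyl group. A neural network potential named OrbMol v2 produced the geometries and energies; OrbMol v2 was fitted to ωB97M-V/def2-TZVPD, and a small network taught at this level on similar steps corrected both geometries and energies. The complex was taken as a singlet throughout.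

The forecaster had the structures, the type of step, the method and a remark on the start, but no number. The forecaster took the metal for a neutral, electron-rich centre whose bond to H3 was fairly hydridic and weak (probably a mistake in part, as such cobalt carbonyl hydrides are relatively electron-poor and acidic), and judged the insertion intrinsically easy. It reasoned that the strongly accepting ligand held through C1 weakened that bond further and helped H3 migrate. The main cost, in its view, was reorganisation: the alkene had to turn before C4 could approach H3, giving up some back-donation, and this turning plus the short hydrogen transfer made up most of the barrier. The substituent on C2 added some crowding, whereas the terminal C4 lay open to H3. The heterocycle, far away on a flexible chain, seemed to matter little, apart from a small penalty for any folding lost at the transition state. The forecaster pictured an early saddle point resembling a hydride leaning toward C4, with H3 still near the metal and the new bond still long before it relaxed into an agostic alkyl.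

What does the climb cost? Counting starts at the starting minimum, in gas-phase electronic energy. This step has a barrier of 8.6 kcal/mol. The path was traced from one starting conformer. The guess for the barrier, 9.0 kcal/mol, was 0.4 kcal/mol too high. The end minus the start is 0.2 kcal/mol, too little to call one the lower. Zero-point energy is not part of the electronic energies, and a hydrogen moves in this step. Forms with the ligands rearranged were not computed.

How does the hydrogen travel from metal to carbon? At the start the alkene lies across the line from Co3 to H3, so its turn is part of the climb. Co3-H3 is 1.47 Å before the step, 1.49 Å at the transition state and 1.74 Å after the step. For Co3-H3 in the transition state the forecast came to 1.54 Å, 0.05 Å too long. C4-H3 runs from 1.66 Å in the transition state to 1.17 Å after the step. The guess for C4-H3 at the transition state, 1.68 Å, came out 0.02 Å too long. What happens to the remaining contacts around the metal? Co3-C4 passes from 2.07 Å before the step to 2.12 Å at the saddle and to 2.20 Å after the step. Before the step C2-C4 is 1.39 Å, at the transition state 1.40 Å, after the step 1.50 Å. Co3-C2 is 2.09 Å at the saddle point and 1.97 Å after the step. Before the step Co3-C1 is 1.84 Å, at the transition state 1.78 Å, after the step 1.78 Å. The angle C2-Co3-H3 is 90° at the transition state. At the end H3 and C4 are held by Co3 in an agostic contact that is not drawn. The drawing fixed which carbon ends on cobalt, and the calculation did not choose it.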